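`C/[N:2]=[CH:1]/[CH:4]=[CH:6]\[O:3][Si:9](C)(C)C1CC1`

What does it take to make N2-Si9 and break O3-Si9 in `C/[N:2]=[CH:1]/[CH:4]=[CH:6]\[O:3][Si:9](C)(C)C1CC1>>C[N:2](/[CH:1]=[CH:4]\[CH:6]=[O:3])[Si:9](C)(C)C1CC1`, and how high is the barrier of that step? As drawn, from left to right, this step is a 1,5-shift of a silyl group from oxygen to nitrogen. The reactant is an open chain of five atoms, N2, C1, C4, C6 and O3, with a silyl group at its oxygen end. N2 is an imine nitrogen: it bears a methyl group and is double-bonded to C1. C1, C4 and C6 each carry one hydrogen; C4 and C6 share the carbon-carbon double bond, and C6 is joined to O3 by a single bond. O3 bears Si9, which also carries two methyl groups and a cyclopropyl ring. In the product, N2 has three single bonds, to the methyl carbon, to C1 and to Si9. N2-C1 drops to a single bond, C1-C4 rises to a double bond, C4-C6 drops to a single bond and C6-O3 rises to a double bond, which makes O3 the oxygen of an aldehyde group at C6. Both barriers are electronic energies in the gas phase, counted from the reactant at its lowest located minimum, on geometries from B3LYP-D3(BJ)/def2-SVP. The barrier of this step: 16.2 kcal/mol at B3LYP/def2-SVP; 10.6 kcal/mol at B3LYP-D3(BJ)/def2-SVP; the move, -5.6 kcal/mol. In its class the 38 steps computed alike have a median move of -1.7 kcal/mol; the middle eight tenths reach from -4.1 kcal/mol to -1.0 kcal/mol: this step lies under the lower end of that span. Here the allowance outweighs the class's median move, -1.7 kcal/mol; take what B3LYP/def2-SVP gives for the barrier of a next step computed alike, add the class's median, and the result estimates the B3LYP-D3(BJ)/def2-SVP barrier within an allowance of 2.4 kcal/mol: in eight of ten cases or more a counted step stayed within the allowance. Left as they are, this step's two barriers are 5.6 kcal/mol apart; with the median added the sum reads 14.5 kcal/mol and misses by 3.9 kcal/mol: outside the allowance. None of the 38 steps counted is this step.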